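How high is the barrier of this azide step, and which of the many possible numbers should I quote?

Start with the drawing: `COC(=O)C[N:7]=[N+:2]=[N-:1].C[C:4](C)=[CH2:5]>>COC(=O)C[N:7]1[N:2]=[N:1][CH2:5][C:4]1(C)C`. N7 carries a methylene that leads on to the ester group, and N1 is the free end of the azide. C4 bears two methyl groups, while C5 is a bare methylene end. The new bonds N7-C4 and N1-C5 form, and a ring of five atoms closes. The step drawn here, read from left to right, is a 1,3-dipolar cycloaddition of an azide to an alkene.

From the structures alone, one would expect the two methyl groups on C4 to raise the occupied orbital of the alkene and bring the partners closer in orbital energy, which should lower the barrier. The forecaster reasoned that those methyl groups and the substituted N7 would also get in each other's way at the N7-C4 bond. The forecaster judged the ester group a small help. It concluded that the barrier would lie somewhat above that of the unsubstituted parents. For the reaction energy, the forecaster reasoned that trading pi bonds for new sigma bonds would pay strongly. It expected eclipsing at the quaternary ring carbon and the lost substitution of the alkene to hand some of that back.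

Let us fix our ground before any number. The setting, unless another is named: electronic energy, ωB97M-V/def2-TZVP//B3LYP-D3(BJ)/def2-SVP, the gas phase, with a barrier measured from the separated molecules. The calculation finds a barrier that comes to 20.2 kcal/mol in electronic energy above the separated molecules at ωB97M-V/def2-TZVP//B3LYP-D3(BJ)/def2-SVP in the gas phase. The blind forecast of 23.0 kcal/mol for the barrier in electronic energy above the separated molecules at ωB97M-V/def2-TZVP//B3LYP-D3(BJ)/def2-SVP in the gas phase turned out 2.8 kcal/mol too high.

Now walk from one kind of energy to the next. Zero-point energy comes first, with a barrier that comes to 21.3 kcal/mol in electronic energy with zero-point energy above the separated molecules at ωB97M-V/def2-TZVP//B3LYP-D3(BJ)/def2-SVP in the gas phase. Enthalpy comes next, with a barrier that comes to 20.7 kcal/mol in enthalpy above the separated molecules at ωB97M-V/def2-TZVP//B3LYP-D3(BJ)/def2-SVP in the gas phase. The free energy of activation is the difference in Gibbs free energy between the saddle point and the reactants, at a chosen temperature and standard state. Here the step shows a barrier that comes to 33.5 kcal/mol in free energy (harmonic, 1 atm) above the separated molecules at ωB97M-V/def2-TZVP//B3LYP-D3(BJ)/def2-SVP in the gas phase. Treating the low modes brings a barrier that comes to 34.3 kcal/mol in free energy (low modes after Grimme, 1 atm) above the separated molecules at ωB97M-V/def2-TZVP//B3LYP-D3(BJ)/def2-SVP in the gas phase. At the other standard state we meet a barrier that comes to 31.6 kcal/mol in free energy (harmonic, 1 M) above the separated molecules at ωB97M-V/def2-TZVP//B3LYP-D3(BJ)/def2-SVP in the gas phase.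

Now hold the structures still and change the method. Keeping the structures of the saddle point and of the minima on both sides as B3LYP-D3(BJ)/def2-SVP gave them, the barrier in electronic energy above the separated molecules in the gas phase is 13.4 kcal/mol at B3LYP-D3(BJ)/def2-SVP, 12.4 kcal/mol at B3LYP-D3(BJ)/6-31G(d), 22.8 kcal/mol at M06-2X/def2-TZVP, 17.5 kcal/mol at ωB97X-D/def2-SVP and 20.2 kcal/mol at ωB97M-V/def2-TZVP.

Last comes the medium. The barrier, counted from the separated molecules, moves by 0.3 kcal/mol on the way from the gas phase into the SMD (solvation model based on density) continuum model of acetonitrile, at B3LYP-D3(BJ)/def2-SVP, in electronic energy: the two values count as about the same.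

Where does the step lead? The path shows a -26.9 kcal/mol reaction energy in electronic energy between the minima at the two ends of the path at ωB97M-V/def2-TZVP//B3LYP-D3(BJ)/def2-SVP in the gas phase. The two sides come to a -30.7 kcal/mol reaction energy in electronic energy between the separate, relaxed molecules of the two sides at ωB97M-V/def2-TZVP//B3LYP-D3(BJ)/def2-SVP in the gas phase. The blind forecast of -27.0 kcal/mol for the reaction energy in electronic energy between the separate, relaxed molecules of the two sides at ωB97M-V/def2-TZVP//B3LYP-D3(BJ)/def2-SVP in the gas phase turned out 3.7 kcal/mol too high.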